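What could a forecaster see here, and what lay out of its sight? It saw the structures, the bonds that change, the level and the medium; it saw no number of any calculation. The step as drawn is `C[C:5](=[O:2])[O:9][CH2:6][CH2:7]CC#N>>C[C:5]([OH:2])=[O:9].N#CC[CH:7]=[CH2:6]`. The step drawn here, read from left to right, is an ester pyrolysis (syn elimination of an acid from a carboxylic or carbonic ester).

What can anyone read off the drawing? In `C[C:5](=[O:2])[O:9][CH2:6][CH2:7]CC#N` the ester oxygen O9 is joined to C5 and to the methylene carbon C6. C5 also carries the carbonyl oxygen O2 and a methyl group. C6 is joined to C7, and C7 bears H7 and a methylene group that carries the cyano group. As drawn, H7-O2 forms while H7-C7 and C6-O9 break. C7-C6 rises to a double bond, O9-C5 rises to a double bond and C5-O2 drops to a single bond, which leaves `C[C:5](=[O:9])[OH:2]` and `[CH2:6]=[CH:7]CC#N`. The reacting atoms H7, O2, C5, O9, C6 and C7 form a ring of six atoms at the transition state.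

From this alone, how high should the barrier be? The forecaster reasoned that C6-O9 would have to be largely broken with limited compensation from the new bonds. It argued that the cyano group should make H7 somewhat more acidic. It reasoned that the same group should disfavour the positive charge developing at C6. The forecaster concluded that these effects would roughly offset, and it expected a barrier close to that of an unsubstituted primary acetate. And the geometry? The forecaster expected both C6-O9 and H7-C7 to be clearly stretched at the transition state. It pictured H7 midway between C7 and O2, and it concluded that the transition state would be central.

Now each claim needs its number, one at a time. What has to be known to begin with? How far the carbon-hydrogen bond stretches. The calculation starts from an H7-C7 distance of 1.10 Å at the reactant end of the path and reaches an H7-C7 distance of 1.38 Å at the transition state. The forecast of 1.37 Å for H7-C7 was 0.01 Å too short, which counts as a hit. The same question goes to the carbon-oxygen bond. The optimised structures run from a C6-O9 distance of 1.43 Å at the reactant end of the path to a C6-O9 distance of 1.91 Å at the transition state. As for that stretch, the forecast of 2.05 Å for C6-O9 was 0.14 Å too long, which counts as a hit. Where does the migrating hydrogen stand meanwhile? The saddle point has an H7-O2 distance of 1.23 Å, and the path closes with an H7-O2 distance of 0.97 Å at the product end of the path. The same saddle point shows an angle H7-C7-C6-O9 of -15° at the transition state.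

A second measure is needed now. Charges are IAO charges and bond orders are Wiberg bond orders in the IAO basis, at B3LYP-D3(BJ)/def2-SVP. With that settled, how far has each bond come? The transition state carries a bond order of 0.41 for H7-C7 at the transition state, a bond order of 0.44 for C6-O9 and a bond order of 0.42 for H7-O2. The bond order of H7-C7 at the transition state, 0.41, and that of C6-O9, 0.44, are about the same. Around the ring the calculation also has a bond order of 1.35 for C7-C6 at the transition state, a bond order of 1.45 for O9-C5 and a bond order of 1.39 for C5-O2. Bond orders at one point still need a scale. H7-C7 stands at 57% of its change in bond order, and C6-O9 stands at 53% of its change in bond order. H7-O2 stands at 51% of its change in bond order. On average the three forming and breaking bonds stand at 54% of their change in bond order. At the transition state, H7-C7 and C6-O9 are about equally far along, and at the transition state, C6-O9 and H7-O2 are about equally far along. For the place of the transition state on the path, the blind forecast that the transition state would be central holds: the transition state is central. Along the path the bonds change in one stage.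

Last comes the energy, the one quantity still open. What follows is electronic energy at ωB97M-V/def2-TZVP on geometries from B3LYP-D3(BJ)/def2-SVP in the gas phase wherever nothing else is named, with each barrier counted from the minimum at the reactant end of the path. What separates the two ends of the path? The calculation arrives at a reaction energy in electronic energy between the minima at the two ends of the path at ωB97M-V/def2-TZVP//B3LYP-D3(BJ)/def2-SVP in the gas phase that comes to 13.4 kcal/mol. And how high is the climb between them? Computed for the saddle point, the answer is a 52.5 kcal/mol barrier in electronic energy above the minimum at the reactant end of the path at ωB97M-V/def2-TZVP//B3LYP-D3(BJ)/def2-SVP in the gas phase. The blind forecast of 47.0 kcal/mol for the barrier in electronic energy above the minimum at the reactant end of the path at ωB97M-V/def2-TZVP//B3LYP-D3(BJ)/def2-SVP in the gas phase was 5.5 kcal/mol too low.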